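When the furan ring of `Clc1ccco1` adds across the carbonyl group of `O=CCc1ccco1`, which of the four possible transition states has the lowest barrier, and can one be named at all?

The labels fix the atoms. In `Cl[c:9]1o[cH:3][cH:1][cH:7]1` the ring oxygen stands between C9, which bears the chlorine, and C3, which bears a hydrogen. C1 is bonded to C3, C7 is bonded to C9, and C1 and C7 are bonded to each other. In `c1coc(C[CH:5]=[O:6])c1` the double bond C5-O6 is the reacting unit, and C5 is linked through a methylene group to a second furan ring, which stays outside the reacting atoms.

The two ends of the first ring, C3 and C9, can meet the two ends of C5-O6 in two ways. In the meta mode, drawn as `Cl[c:9]1o[cH:3][cH:1][cH:7]1.c1coc(C[CH:5]=[O:6])c1>>Cl[C@@:9]12O[C@@H:3]([CH:1]=[CH:7]1)[C@H:5](Cc1ccco1)[O:6]2`, C3-C5 and C9-O6 form. C9 then carries the chlorine and two oxygens. In the ortho mode, drawn as `Cl[c:9]1o[cH:3][cH:1][cH:7]1.c1coc(C[CH:5]=[O:6])c1>>Cl[C@:9]12O[C@H:3]([CH:1]=[CH:7]1)[O:6][C@H:5]2Cc1ccco1`, C9-C5 and C3-O6 form. Here C3 carries the two oxygens, and C9 keeps the chlorine and takes C5 as a neighbour. Either way the ring oxygen stays bonded to both C3 and C9. C5-O6 drops to a single bond, C3-C1 and C7-C9 drop to single bonds, and C1-C7 rises to a double bond. At the transition state the reacting atoms form a ring of six atoms.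

Each mode also comes in an exo and an endo form, and the four paths differ in their products: exo meta gives `Cl[C@]12C=C[C@H](O1)[C@H](Cc1ccco1)O2`, exo ortho gives `Cl[C@]12C=C[C@H](O[C@H]1Cc1ccco1)O2`, endo meta gives `Cl[C@]12C=C[C@H](O1)[C@@H](Cc1ccco1)O2`, and endo ortho gives `Cl[C@@]12C=C[C@@H](O[C@H]1Cc1ccco1)O2`. Three questions are open. How far has each new bond come at each transition state? How high is each barrier? What distinguishes the transition states from one another?

By bond order is meant the Wiberg bond order in the IAO basis, by charge the IAO charge, at B3LYP-D3(BJ)/def2-SVP. In the meta mode, the calculation finds that C3-C5 stands at 63% of its change in bond order at the transition state of the exo meta path, and C9-O6 stands at 36% of its change in bond order. The endo form has a matching pair of entries: C3-C5 stands at 64% of its change in bond order at the transition state of the endo meta path, and C9-O6 stands at 36% of its change in bond order. Turning to the ortho mode, C9-C5 stands at 58% of its change in bond order at the transition state of the exo ortho path, and C3-O6 stands at 41% of its change in bond order. Its endo form gives the last pair: C9-C5 stands at 60% of its change in bond order at the transition state of the endo ortho path, and C3-O6 stands at 42% of its change in bond order.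

The four paths start from the same two molecules, and their barriers share one zero. Unless something else is named, barriers are counted from the separated molecules and given in electronic energy, in the gas phase, at ωB97M-V/def2-TZVP//B3LYP-D3(BJ)/def2-SVP. Set side by side, in rising order of the barrier in electronic energy above the separated molecules at ωB97M-V/def2-TZVP//B3LYP-D3(BJ)/def2-SVP in the gas phase: the endo meta path, 20.9 kcal/mol, and the endo ortho path, 21.4 kcal/mol, and the exo meta path, 21.8 kcal/mol, about the same; the exo ortho path, 24.1 kcal/mol. As to a verdict, the endo meta path and the endo ortho path lie too close to name a winner. For that pair, the barrier in electronic energy above the separated molecules at ωB97M-V/def2-TZVP//B3LYP-D3(BJ)/def2-SVP in the gas phase of the endo meta path and that of the endo ortho path lie 0.5 kcal/mol apart, which counts as about the same. Within the meta mode, the barrier in electronic energy above the separated molecules at ωB97M-V/def2-TZVP//B3LYP-D3(BJ)/def2-SVP in the gas phase of the endo meta path and that of the exo meta path lie 0.9 kcal/mol apart, which counts as about the same. The series as a whole shows a range of 3.2 kcal/mol between the lowest and the highest value of the barrier in electronic energy above the separated molecules at ωB97M-V/def2-TZVP//B3LYP-D3(BJ)/def2-SVP in the gas phase in the series. The barrier in electronic energy above the separated molecules at ωB97M-V/def2-TZVP//B3LYP-D3(BJ)/def2-SVP in the gas phase of the endo meta path lies 3.2 kcal/mol below that of the exo ortho path.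

What, then, distinguishes the transition states? Their position along the path comes next: the transition state is central in all four paths. In the meta mode the two new bonds can be ranked: at the transition state of the exo meta path, C9-O6 is less advanced than C3-C5. The same question put to the endo form has this answer: C3-C5 is further along than C9-O6 at the transition state of the endo meta path.

The charges on the reacting atoms offer a further contrast between the modes. The calculation assigns a charge of 0.27 e on C9 at the transition state of the exo meta path, a charge of 0.03 e on C3 and a charge of -0.50 e on O6. In the ortho mode the same atoms carry a charge of 0.13 e on C9 at the transition state of the exo ortho path, a charge of 0.18 e on C3 and a charge of -0.48 e on O6.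

What of the products themselves? The exo meta adduct comes with a reaction energy on the exo meta path of -3.7 kcal/mol in electronic energy between the separate, relaxed molecules of the two sides at ωB97M-V/def2-TZVP//B3LYP-D3(BJ)/def2-SVP in the gas phase. Beside it stands a reaction energy on the exo ortho path of -1.9 kcal/mol in electronic energy between the separate, relaxed molecules of the two sides at ωB97M-V/def2-TZVP//B3LYP-D3(BJ)/def2-SVP in the gas phase. For the endo adducts there is a reaction energy on the endo meta path of -3.4 kcal/mol in electronic energy between the separate, relaxed molecules of the two sides at ωB97M-V/def2-TZVP//B3LYP-D3(BJ)/def2-SVP in the gas phase. Next comes a reaction energy on the endo ortho path of -2.9 kcal/mol in electronic energy between the separate, relaxed molecules of the two sides at ωB97M-V/def2-TZVP//B3LYP-D3(BJ)/def2-SVP in the gas phase.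

A second set of barriers comes from the method that produced the geometries, and the reader can set it beside the values above. It begins with a barrier of 20.8 kcal/mol in electronic energy above the separated molecules at B3LYP-D3(BJ)/def2-SVP in the gas phase on the exo meta path. Next comes a barrier of 22.5 kcal/mol in electronic energy above the separated molecules at B3LYP-D3(BJ)/def2-SVP in the gas phase on the exo ortho path. The endo forms show a barrier of 19.5 kcal/mol in electronic energy above the separated molecules at B3LYP-D3(BJ)/def2-SVP in the gas phase on the endo meta path. Beside it stands a barrier of 19.7 kcal/mol in electronic energy above the separated molecules at B3LYP-D3(BJ)/def2-SVP in the gas phase on the endo ortho path.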